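`C[C:8](C)=[N+:6](c1cccc(F)c1)[BH3-:3]`

You are looking for two bonds, H3-C8 and B3-H3: which has to be made and which has to be broken? Read the reaction as drawn: `C[C:8](C)=[N+:6](c1cccc(F)c1)[BH3-:3]>>C[CH:8](C)[N:6](c1cccc(F)c1)[BH2:3]`.

As drawn, from left to right, this step is a hydride shift from boron to carbon in the Lewis adduct of a borane and an imine. The step starts from the Lewis adduct of the borane and the imine, and the B-N bond stays; the saddle point and the path are computed here for that adduct alone, in the gas phase.

What does the reactant look like? N6 carries a formal positive charge and bears B3, the aromatic ring and a double bond to C8. The ring is a phenyl ring with a fluorine meta to N6. B3 carries a formal negative charge and three hydrogens, and H3 is the reacting one of these. C8 bears two methyl groups and no hydrogen. What has to change? B3-H3 breaks, H3-C8 forms, and C8-N6 drops to a single bond. What is new in the product? C8 is now a saturated carbon that bears the former H3, two methyl groups and N6. B3 bears two hydrogens, N6 bears three single bonds, and neither atom carries a formal charge.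

The two barriers told here count from the reactant at its lowest located minimum; in this class one molecule passes through the saddle point; all at B3LYP-D3(BJ)/def2-SVP in the gas phase, the geometries and harmonic frequencies too. Zero-point energy is what a molecule's vibrations keep at absolute zero; a barrier takes in its change from starting point to saddle point. A barrier of 24.6 kcal/mol with zero-point energy stands beside this step's electronic barrier of 25.3 kcal/mol: the correction is -0.7 kcal/mol. A median correction of -1.4 kcal/mol comes from 108 counted steps of the class; the range -1.7 kcal/mol to -0.9 kcal/mol covers four of five; the step told here lies over that range. On a further step of the class take 1.4 kcal/mol off the electronic barrier and keep a margin of 0.5 kcal/mol: that held in at least four of five counted steps. Applied here the rule yields 23.9 kcal/mol, the calculation 24.6 kcal/mol; that leaves 0.7 kcal/mol, which is outside the margin.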